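What sits on the reacting carbons in this step, and which bonds change between them?

Start with the drawing, `O=[C:7]=[CH:8]C(F)(F)F.C[C:9]1=[CH:1]C1>>C[C@:9]12C[C@H:1]1[C@@H:8](C(F)(F)F)[C:7]2=O`, and look at the groups on and next to those carbons. The step drawn here, read from left to right, is a [2+2] cycloaddition of a ketene with an alkene to a cyclobutanone.

The ketene, `O=[C:7]=[CH:8]C(F)(F)F`, brings two reacting carbons. C7 is its central carbon, double-bonded to oxygen and to C8. C8 carries one hydrogen and the trifluoromethyl group. The alkene, `C[C:9]1=[CH:1]C1`, is a methylcyclopropene: a three-membered ring of C9, C1 and a methylene carbon, with the double bond between C9 and C1. C9 bears the methyl group, and C1 bears one hydrogen.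

Two bonds form. C8-C1 joins the ketene carbon bearing the trifluoromethyl group to the alkene carbon bearing hydrogen. C7-C9 joins the ketene's central carbon to the alkene carbon bearing the methyl group. C8-C7 drops to a single bond, and C9-C1 drops to a single bond as well.

The product, `C[C@:9]12C[C@H:1]1[C@@H:8](C(F)(F)F)[C:7]2=O`, has a four-membered ring of C7, C8, C1 and C9, fused to the three-membered ring along C9-C1. It is drawn with defined stereochemistry at C9, C1 and C8.

All barriers rest on electronic energies from B3LYP-D3(BJ)/def2-SVP; nothing was optimised in a solvent model: the gas-phase geometries are kept, and the energy in such a model is computed on them as they are; barriers are heights above the separated molecules. This step has a barrier of 14.9 kcal/mol in the gas phase and one of 10.1 kcal/mol in a conductor-like polarizable continuum model of acetonitrile, a shift of -4.8 kcal/mol with the change of medium. Among the steps counted for the class, 72 in all, this change of medium moves the barrier by -3.5 kcal/mol in the median; -5.8 kcal/mol to -1.8 kcal/mol covers eight of ten steps; this step is one of the counted; it lies within that span. Should a further step of the class come up, to get the barrier in the conductor-like model of acetonitrile, take 3.5 kcal/mol off the one in the gas phase; the margin that goes with the estimate is 2.3 kcal/mol, the farthest that the span runs from its median; the margin is as wide as the shift scatters in the class and says nothing of a model's accuracy; more than half of the median shift is margin here (2.3 kcal/mol of 3.5 kcal/mol): the direction carries to a further step, the size much less so. With this step's own numbers the rule reads 14.9 kcal/mol less 3.5 kcal/mol, or 11.4 kcal/mol, beside 10.1 kcal/mol computed in the conductor-like model of acetonitrile; the two lie 1.3 kcal/mol apart, inside the margin; had nothing been taken off, 4.8 kcal/mol would lie between the two.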